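In `COc1cccc(/[CH:5]=[CH:2]/[CH2:7][SiH2:8]C)c1>>COc1cccc([C@H:5]([CH:2]=[CH2:7])[SiH2:8]C)c1`, silicon Si8 carries one methyl group and two hydrogens, and its fourth bond goes to the methylene carbon C7. C7 is joined by a single bond to C2, which bears one hydrogen, and C2 is joined by a double bond to C5. C5 bears one hydrogen and an aryl ring, and that ring has a methoxy group in the meta position relative to C5. The reactant is an allylsilane: the silyl group stands on the allylic carbon C7, and the aryl ring stands on the alkene carbon C5 at the other end of the three-carbon chain. The silyl group moves along this chain: the Si8-C7 bond breaks and the Si8-C5 bond forms. The C2-C5 double bond drops to a single bond, and C7-C2 rises to a double bond. The product has a terminal vinyl group made of C2 and C7. C5 now bears silicon, the aryl ring, this vinyl group and one hydrogen, and it is a stereocentre as drawn. A card (the numbers of one class's reactions, counted together) of this reaction's class rests on 51 reactions that we have computed ourselves; each is, as drawn, a 1,3-silyl shift of an allylsilane; they all start from an allylsilane with an (E) group at position 3 and one methyl group and two hydrogens on silicon. Measured from the minimum at the reactant end of the path, every barrier here is an electronic energy at ωB97M-V/def2-TZVP//B3LYP-D3(BJ)/def2-SVP in the gas phase. Half of the card's barriers lie under 47.5 kcal/mol, half over it; the middle eight tenths reach from 43.3 kcal/mol to 50.6 kcal/mol. The card's test on itself: each member is left out in turn and given the median of the others; the mean absolute error is 2.5 kcal/mol, and 53% of the estimates lie within two kcal/mol. Made without this reaction, the estimate is 47.5 kcal/mol. Computed, this reaction's barrier comes to 46.0 kcal/mol. This reaction's barrier falls inside the span of eight of ten of the card's barriers. The estimate is 1.5 kcal/mol too high; this miss is smaller than the card's mean error, 2.5 kcal/mol. At the saddle point, Si8-C5 measures 2.32 Å to 2.39 Å in eight of ten of the card's reactions, 2.36 Å by the card's estimate and 2.36 Å in the calculation; Si8-C7 measures 2.34 Å to 2.46 Å in eight of ten of the card's reactions, 2.41 Å by the card's estimate and 2.43 Å in the calculation.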